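In `O=[c:3]1[o:6][c:9](-c2ccccc2)[n:4][n:7]1-c1cccnc1>>O=[C:3]=[O:6].c1ccc([C:9]#[N+:4][N-:7]c2cccnc2)cc1` two bonds break, C9-O6 and N7-C3, and the single reactant gives two products. The reactant is a neutral five-membered ring built from two carbon atoms, two nitrogen atoms and one oxygen atom, with the two nitrogen atoms adjacent. C3 is a carbonyl carbon, bearing an oxygen atom outside the ring, and its neighbours in the ring are O6 and N7. C9 lies between O6 and N4, carries a phenyl group and is drawn with a double bond to N4. N4 bears no substituent and is joined to N7. N7 carries a pyridyl group, attached through a ring carbon that stands meta to the pyridine nitrogen. The fragment that departs holds C3 and O6: with the carbonyl oxygen they make carbon dioxide, in which C3-O6 rises to a double bond. The other product is an open chain running from C9 through N4 to N7, with C9-N4 a triple bond, a formal positive charge on N4 and a formal negative charge on N7. As drawn, this reaction is a loss of carbon dioxide from a 1,3,4-oxadiazol-2(3H)-one to a nitrile imine; a card (a summary in numbers, counted over reactions of one class) of that class is counted over 33 such reactions that we have computed ourselves; these reactions all start from a 1,3,4-oxadiazol-2(3H)-one with a methyl, phenyl or pentafluorophenyl group at position 5 and a carbon-bound group on the nitrogen at position 3. All energies here are electronic, at ωB97M-V/def2-TZVP//B3LYP-D3(BJ)/def2-SVP in the gas phase, and a barrier is measured from the minimum at the reactant end of the path. Eight of ten barriers of the card lie between 57.3 kcal/mol and 60.1 kcal/mol; the median is 59.2 kcal/mol. Estimating each member by the median of all the others gives a mean absolute error of 0.9 kcal/mol, and 88% of the members come out within two kcal/mol. The card's estimate for this reaction, made without it, comes to 59.1 kcal/mol. Computed for this reaction itself, the barrier is 59.2 kcal/mol. This barrier lies inside the span in which eight of ten of the card's barriers lie. At 0.1 kcal/mol too low, the estimate's miss is smaller than the card's mean error of 0.9 kcal/mol. At the saddle point, C9-O6 spans 2.27 Å to 2.46 Å over the card's middle eight tenths, is estimated at 2.30 Å and calculated at 2.31 Å; N7-C3 spans 1.66 Å to 1.78 Å over the card's middle eight tenths, is estimated at 1.76 Å and calculated at 1.76 Å.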